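`CC(C)(C)[C@H:1]1[CH:6]=[CH:7][CH2:5][O:8][C:9]1=O>>CC(C)(C)/[CH:1]=[CH:6]\[CH:7]=[CH2:5].O=[C:9]=[O:8]` (the tert-butyl member)

`O=[C:9]1[O:8][CH2:5][CH:7]=[CH:6][C@H:1]1C(F)F>>O=[C:9]=[O:8].FC(F)/[CH:1]=[CH:6]\[CH:7]=[CH2:5]` (the difluoromethyl member)

Taken from left to right as drawn, the one reaction is a retro-hetero-Diels-Alder loss of carbon dioxide from a 3,6-dihydro-2-pyranone to a diene and so is the other.

A single group distinguishes the two reactions: the tert-butyl member carries a tert-butyl group on C1 where the difluoromethyl member carries a difluoromethyl group. Each left-hand side is one molecule, a six-membered ring that contains a cyclic ester. The ring runs from C1 through C6, C7, C5 and O8 to C9, which carries the carbonyl oxygen and is bonded back to C1. Each right-hand side is two molecules: carbon dioxide, built from C9, O8 and the carbonyl oxygen, and an open-chain diene, built from C1, C6, C7 and C5. Two ring bonds of the left-hand side are gone on the right-hand side, C1-C9 and C5-O8. C1-C6, C7-C5 and O8-C9 are single bonds on the left and double bonds on the right, and C6-C7, double on the left, is single on the right. On the right-hand side the group belongs to the diene, and carbon dioxide carries none of it. On the left-hand side C1 is the ring carbon that holds the group, a hydrogen, C6 and C9; on the right-hand side it is an end of the diene, with the group and a hydrogen on it. The changed group therefore stands directly on an atom whose bonds change, on both sides of both reactions.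

Reaction energies are ranked with their signs, the more negative being the lower, and not ranked at 1.0 kcal/mol or less apart; the reaction energies compared are electronic ones, for the gas phase; reactants and products keep the structures optimised at B3LYP-D3(BJ)/def2-SVP, at whichever level their energy is computed; both reaction energies are defined alike: the difference between the separate, relaxed molecules of the two sides, with the left-hand side subtracted.

At M06-2X/def2-TZVP, 4.3 kcal/mol is computed as the reaction energy of the tert-butyl member, 2.4 kcal/mol as that of the difluoromethyl member: the difluoromethyl member is lower in reaction energy by 1.9 kcal/mol.

The reaction energies at ωB97M-V/def2-TZVP are 4.3 kcal/mol (the tert-butyl member) and 2.2 kcal/mol (the difluoromethyl member); the two differ by 2.1 kcal/mol, with the difluoromethyl member the lower.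

Run the difluoromethyl member's reaction forwards and the tert-butyl member's backwards, on paper: the energy of that exchange is the difluoromethyl member's reaction energy less the tert-butyl member's.

On going from M06-2X/def2-TZVP to ωB97M-V/def2-TZVP the reaction energy of the tert-butyl member shifts by 0.0 kcal/mol, the one of the difluoromethyl member by -0.2 kcal/mol; the difference reads -1.9 kcal/mol at M06-2X/def2-TZVP and -2.1 kcal/mol at ωB97M-V/def2-TZVP and so changes by 0.2 kcal/mol.

For this class the count runs over 387 pairs, which draw on 306 reactions: the median shift of a reaction energy is 0.3 kcal/mol in size, the median change of a difference 0.3 kcal/mol; eight in ten differences change by 0.6 kcal/mol or less; a lower member can be named at M06-2X/def2-TZVP in 272 pairs: at ωB97M-V/def2-TZVP the same member is lower in 255, the other in none, and the call is too close in 17; this pair is part of that count.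

In the case of one more pair from this class, take the difference as it stands at M06-2X/def2-TZVP and use that value at ωB97M-V/def2-TZVP: eight pairs out of ten stay within 0.6 kcal/mol; of the 272 ranked pairs the ranking survives in 255; single reaction energies are shifted no more than differences in this class: 0.3 kcal/mol against 0.3 kcal/mol in the median; the counts compare one setting with the other and give no verdict on either level.

In this pair the difference changes by 0.2 kcal/mol, within the rule's 0.6 kcal/mol; the difluoromethyl member stays the lower member, at M06-2X/def2-TZVP and at ωB97M-V/def2-TZVP.

How often such an estimate holds was counted on some computed cases of the class; for further cases it may hold less often.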